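`COC(=O)C[N:4]=[N+:6]=[N-:7].FC(F)C[C:8]#[CH:2]`

Two bonds have to be made here, N4-C8 and N7-C2, and the drawing marks no bond as broken. The reaction as drawn is `COC(=O)C[N:4]=[N+:6]=[N-:7].FC(F)C[C:8]#[CH:2]>>COC(=O)C[n:4]1[n:6][n:7][cH:2][c:8]1CC(F)F`. The azide `COC(=O)C[N:4]=[N+:6]=[N-:7]` holds its three nitrogen atoms in a chain, N4, N6 and N7, and N4 is the end bonded to the methylene carbon of the methyl ester group. N6 carries a formal positive charge and N7 a formal negative one. The alkyne `FC(F)C[C:8]#[CH:2]` has a carbon-carbon triple bond between C8 and C2. C2 bears the terminal hydrogen, and C8 bears a methylene carbon joined to a carbon with two fluorine atoms. The product `COC(=O)C[n:4]1[n:6][n:7][cH:2][c:8]1CC(F)F` holds a five-membered ring. Its members are N4, N6, N7, C2 and C8, so N6 stays bonded to both its neighbours. Read around the ring, N4 bears the methylene carbon of the ester side chain, C8 bears the fluorinated side chain, and C2 keeps its hydrogen. The two side chains therefore stand on the adjacent ring atoms N4 and C8. C8-C2 is drawn as a triple bond on the left and as a ring bond on the right, and N6-N7 is drawn as part of the azide chain on the left and as a ring bond on the right. The step drawn here, read from left to right, is a 1,3-dipolar cycloaddition of an azide to an alkyne.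

The path can now be followed from the reactant end. The setting, unless another is named: electronic energy, B3LYP-D3(BJ)/def2-SVP, the gas phase, with a barrier measured from the complex of the two partners. Bond orders are Wiberg bond orders in the IAO basis. The distances to read are N4-C8 and N7-C2. Once 1% of the stretch of the path in which the bonds change lies behind, the electronic energy at B3LYP-D3(BJ)/def2-SVP in the gas phase has come to 14.5 kcal/mol above the complex of the two partners; N4-C8 measures 2.50 Å (bond order 0.06), N7-C2 measures 2.50 Å (0.07). Where does the transition state lie on this stretch? The transition state lies at 30% of the stretch of the path in which the bonds change. How high does it stand? The calculation finds a barrier of 21.5 kcal/mol at B3LYP-D3(BJ)/def2-SVP in the gas phase, in electronic energy, above the complex of the two partners. Right beside it the calculation places a barrier of 25.3 kcal/mol at ωB97M-V/def2-TZVP//B3LYP-D3(BJ)/def2-SVP in the gas phase, in electronic energy, above the complex of the two partners. How far have the two forming bonds changed at that saddle point? The two forming bonds have made 22% of their change in bond order at the transition state, on average: by that measure (under 40% early, over 60% late) it is early; where it lies on the way, in per cent of the stretch, is another measure. The path runs in one stage. Around the ring atoms N4, N7, C2 and C8, the bonds to read again are N4-C8 and N7-C2. Once 96% of the stretch of the path in which the bonds change lies behind, the electronic energy at B3LYP-D3(BJ)/def2-SVP in the gas phase has come to 52.3 kcal/mol below the complex of the two partners; N4-C8 measures 1.52 Å (bond order 1.12), N7-C2 measures 1.40 Å (1.28). The point at 96% of that stretch is not the path's end: its energy stands 15.8 kcal/mol above the minimum at the product end of the path. The path as a whole carries a reaction energy of -68.1 kcal/mol at B3LYP-D3(BJ)/def2-SVP in the gas phase, in electronic energy, between the minima at the two ends of the path.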